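Start with what sits on the reacting carbons. In `O=[C:8]=[CH:9]Cl`, C9 bears a chlorine and a hydrogen and is double-bonded to C8, which carries its own oxygen. In `COC=[C:6]=[O:2]`, C6 is double-bonded to O2, and its other neighbour is a carbon bearing a methoxy group and a hydrogen. On the product side stands `CO/C=[C:6]1\[C@H:9](Cl)[C:8](=O)[O:2]1`. As drawn, from left to right, this step is a [2+2] cycloaddition of two ketenes to a 4-alkylidene beta-lactone (the diketene type).

The product is one molecule with a four-membered ring that contains one oxygen. C9-C6 and C8-O2 are the new bonds, one joining carbon to carbon and one joining carbon to oxygen. C9-C8 drops to a single bond, and C6-O2 drops to a single bond; no bond is lost outright. C8 is now the lactone carbonyl carbon, with O2 as its ester oxygen. C9 is a stereocentre, with its configuration drawn. C6 is a ring carbon with a double bond outside the ring to the methoxy-bearing carbon, and that alkene has a defined geometry as drawn.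

By reaction energy is meant the difference between the separate, relaxed molecules of the two sides; only the level of the energy changes: the geometries are those of B3LYP-D3(BJ)/def2-SVP; the energies are electronic, in the gas phase. This step's reaction energy is -41.8 kcal/mol at B3LYP-D3(BJ)/def2-SVP and -35.6 kcal/mol at B3LYP-D3(BJ)/def2-TZVP; the shift is +6.2 kcal/mol. Among the 134 steps counted for this class, the median shift is +6.4 kcal/mol and eight of ten fall between +5.9 kcal/mol and +7.2 kcal/mol; not among those counted, this step lies inside that span. For a further step of this class, add 6.4 kcal/mol to its reaction energy at B3LYP-D3(BJ)/def2-SVP to estimate the one at B3LYP-D3(BJ)/def2-TZVP; the margin is 0.8 kcal/mol, as far as that span reaches from the median; the margin is on the shift between the two levels alone, not on how accurate either level is. For this step the rule yields -41.8 kcal/mol plus 6.4 kcal/mol, that is -35.4 kcal/mol, where B3LYP-D3(BJ)/def2-TZVP gives -35.6 kcal/mol; 0.2 kcal/mol apart, inside the margin. B3LYP-D3(BJ)/def2-TZVP puts this step's reaction energy too high: on the same geometries ωB97M-V/def2-TZVP gives -41.4 kcal/mol.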